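In `c1ccc([CH:3]=[N+:1]=[N-:4])cc1.CN(C)[C:2]#[N:5]>>CN(C)[C:2]1=[N:5][N:4]=[N:1][C@H:3]1c1ccccc1` the bonds to be made are C3-C2 and N4-N5, and no bond has to be broken outright. As drawn, from left to right, this step is a 1,3-dipolar cycloaddition of a diazo compound to a nitrile.

The diazo compound is `c1ccc([CH:3]=[N+:1]=[N-:4])cc1`, phenyldiazomethane. Its carbon, C3, carries one hydrogen and a phenyl ring and is joined by a double bond to N1, which bears the formal plus charge. N1 is doubly bonded in turn to the end nitrogen, N4, which bears the formal minus charge. The chain C3, N1, N4 is the part of this molecule that reacts; the phenyl ring stays as drawn.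

The nitrile is `CN(C)[C:2]#[N:5]`, dimethylcyanamide. Its carbon, C2, holds a dimethylamino group and a triple bond to N5, and N5 has nothing else attached. The amino nitrogen and its two methyl groups carry no labels, and none of their bonds change.

The two ends of the chain meet the two ends of the triple bond: C3 joins C2, and N4 joins N5. C3-N1 drops to a single bond. C2-N5 drops to a double bond. N4-N1 is drawn as a double bond on each side of the arrow, so the drawing shows no change there.

What is new in the product is a five-membered ring of two carbons and three nitrogens, free of formal charges. In that ring C3 is a stereocentre bearing hydrogen and phenyl, and C2 keeps the dimethylamino group.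

Electronic energies in the gas phase, barriers from the separated molecules; both levels on geometries from B3LYP-D3(BJ)/def2-SVP. This step's barrier reads 19.7 kcal/mol at B3LYP-D3(BJ)/def2-SVP and 22.6 kcal/mol at ωB97M-V/def2-TZVP, a move by +2.9 kcal/mol. Its class, 47 steps computed alike, has a median of +3.5 kcal/mol for that change, with eight of ten from +2.8 kcal/mol to +7.6 kcal/mol: this step lies inside that span. In eight of ten or more of these steps the class's median, added to the barrier at B3LYP-D3(BJ)/def2-SVP, gave the barrier at ωB97M-V/def2-TZVP to within 4.1 kcal/mol: on a next step of the class computed alike allow for that much. For this step too the sum came within the allowance: 23.2 kcal/mol, 0.6 kcal/mol from its barrier at ωB97M-V/def2-TZVP; taken as it is, the barrier at B3LYP-D3(BJ)/def2-SVP misses that at ωB97M-V/def2-TZVP by 2.9 kcal/mol; this step is one of the 47 steps counted.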